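Groups at the reacting atoms, straight off the drawing: `C/[N:7]=[C:8](CC#N)/[CH:4]=[CH:9]\[O:1][SiH:3](C)C>>C[N:7](/[C:8](CC#N)=[CH:4]\[CH:9]=[O:1])[SiH:3](C)C`. Si3 carries one hydrogen and two methyl groups, and its link to the rest of the molecule runs through O1. O1 sits on C9, which bears one hydrogen and a double bond to C4. C4 bears one hydrogen and a single bond to C8. C8 carries the cyanomethyl group and a double bond to N7, and N7 carries a methyl group. As drawn, from left to right, this step is a 1,5-shift of a silyl group from oxygen to nitrogen. N7-Si3 forms and O1-Si3 breaks. In the same step C8-C4 rises to a double bond and C9-O1 rises to a double bond. N7-C8 drops to a single bond, and C4-C9 drops to a single bond. The product is `C[N:7](/[C:8](=[CH:4]\[CH:9]=[O:1])CC#N)[SiH:3](C)C`: N7 now bears Si3 beside its methyl group, and O1 is the carbonyl oxygen of an aldehyde at C9. Both barriers are electronic energies in the gas phase, counted from the reactant at its lowest located minimum, on geometries from B3LYP-D3(BJ)/def2-SVP. This step's barrier is 8.4 kcal/mol at M06-2X/def2-TZVP and 6.9 kcal/mol at ωB97M-V/def2-TZVP: it moves by -1.5 kcal/mol. Among the 64 steps of its class computed alike the median move is -1.2 kcal/mol; between -1.8 kcal/mol and -0.7 kcal/mol lie eight of ten: this step lies inside that span. Take the barrier at M06-2X/def2-TZVP of a next step computed alike and add the median of its class; the barrier at ωB97M-V/def2-TZVP should lie within 0.6 kcal/mol of that: eight of ten or more of the counted steps lay inside. If nothing is added, this step's barrier at M06-2X/def2-TZVP is 1.5 kcal/mol off the one at ωB97M-V/def2-TZVP; adding the median gives 7.2 kcal/mol and leaves 0.3 kcal/mol: within the allowance. This step is itself among the 64 steps counted.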